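Take the ring on the left of `O=[S:7]1(=O)[CH2:3][C:1](OC(F)(F)F)=[C:6](C(F)(F)F)[CH2:9]1>>O=[S:7]=O.FC(F)(F)O[C:1](=[CH2:3])[C:6](C(F)(F)F)=[CH2:9]`. It is a five-membered ring with S7 as its one heteroatom, and S7 carries two oxygens as a sulfone. On either side of S7 sits a methylene carbon, C3 on one side and C9 on the other. The ring's double bond runs between C1 and C6, and each end of it carries a substituent: C1 has the trifluoromethoxy group, joined through oxygen, and C6 has the trifluoromethyl group, joined directly through carbon. So the two halves of the ring differ as drawn: C3 stands next to the carbon with the oxygen substituent, and C9 stands next to the carbon with the trifluoromethyl group.

Now read across the arrow. On the right stand sulfur dioxide and an open-chain diene, and S7 is gone from the carbon skeleton. The chain runs C3, C1, C6, C9, the same four carbons in the same sequence as in the ring, so no carbon-carbon connection is made or cut. The work of the step lies in the two carbon-sulfur bonds: C3-S7 breaks and C9-S7 breaks, in the same step. The double bond shifts as well: C3-C1 rises to a double bond, C6-C9 rises to a double bond, and C1-C6 drops to a single bond. The two methylene carbons become the ends of the diene, and the two substituents stay on its inner carbons. For anyone planning to release a diene from this ring, the question is how high the saddle point for this loss of sulfur dioxide stands.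

Each number in a solvent rests on single points at the gas-phase geometries, in electronic energy at B3LYP-D3(BJ)/def2-SVP, and is set against the gas phase; the barrier is counted from the minimum at the reactant end of the path; up to 0.5 kcal/mol counts as about the same. The calculation gives a barrier of 19.6 kcal/mol in the gas phase for this step. In acetonitrile the conductor-like model raises the barrier by 0.9 kcal/mol and SMD raises it by 1.1 kcal/mol. In toluene the conductor-like model raises the barrier by 0.6 kcal/mol and SMD raises it by 0.8 kcal/mol. The trifluoromethoxy group stays on C1 and the trifluoromethyl group stays on C6 from ring to diene. Acetonitrile and toluene leave the barrier about where the other does, 0.3 kcal/mol apart, both in the conductor-like model. S7 leaves with both its oxygens. By charge is meant the IAO charge. The labelled atoms are the ring atoms as drawn, S7, C3, C1, C6 and C9, and at them C3-S7 and C9-S7 break, C3-C1 and C6-C9 each rise to a double bond, and C1-C6 drops to a single bond. Signs aside, the labelled atoms bear 0.65 e less charge at the transition state than at the reactant end of the path. Of every 100 steps computed alike whose labelled atoms bear over 0.10 e less charge, signs aside, at the transition state, acetonitrile in the conductor-like model lowers the barrier in 31, leaves it about the same in 37 and raises it in 32: this step is one of the 32 with the higher barrier; in SMD acetonitrile raises this step's barrier. B3LYP-D3(BJ)/def2-SVP puts this step's gas-phase barrier too low: on the same geometries ωB97M-V/def2-TZVP gives 33.2 kcal/mol.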